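`CC(C)C[N+:2]#[C-:11].Cl[c:4]1[n:1][n:6][c:3](Cl)[n:10][n:7]1`

Chlorine sits on C3 and on C4, and each of these carbons has two ring nitrogens as neighbours: N6 and N10 at C3, N1 and N7 at C4. C11, the terminal carbon of the isocyanide, is bonded to N2, and N2 carries the isobutyl group. The step as drawn is `CC(C)C[N+:2]#[C-:11].Cl[c:4]1[n:1][n:6][c:3](Cl)[n:10][n:7]1>>CC(C)C[N:2]=[C:11]1[C@@:4]2(Cl)[N:1]=[N:6][C@:3]1(Cl)[N:10]=[N:7]2`. As drawn, from left to right, this step is a [4+1] cycloaddition of an isocyanide to a 1,2,4,5-tetrazine. C11-C4 and C11-C3 form, so C11 joins the two chlorine-bearing carbons. N7-N10 and N6-N1 rise to double bonds, and C4-N7, C4-N1, N10-C3 and C3-N6 each drop to a single bond.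

What could be argued from the structures alone? The forecaster reasoned that the two chlorines lower the vacant orbital of the ring, so that the lone pair of C11 should engage it readily. It reasoned that the ring would still have to distort to bring C3 and C4 within reach of a single carbon, and that this distortion would keep a barrier in place. The forecaster argued that two new carbon-carbon bonds and a carbon-nitrogen double bond should outweigh the loss of a weak triple bond and of ring delocalization. It judged that the bicyclic product with its two azo units would take back part of the gain, and that the net change should be clearly downhill.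

How high is the barrier, and counted from what? Unless something else is named, barriers are counted from the separated molecules and given in electronic energy, in the gas phase, at ωB97M-V/def2-TZVP//B3LYP-D3(BJ)/def2-SVP. The calculation places the saddle point at a barrier of 12.6 kcal/mol above the separated molecules, in electronic energy at ωB97M-V/def2-TZVP//B3LYP-D3(BJ)/def2-SVP in the gas phase. The blind forecast of 12.0 kcal/mol for the barrier in electronic energy above the separated molecules at ωB97M-V/def2-TZVP//B3LYP-D3(BJ)/def2-SVP in the gas phase proved 0.6 kcal/mol too low, which counts as a hit.

Is that bare electronic figure the one to trust? Zero-point energy is the vibrational energy that a molecule keeps even in its lowest state. Adding that term brings a barrier of 13.6 kcal/mol above the separated molecules, in electronic energy with zero-point energy at ωB97M-V/def2-TZVP//B3LYP-D3(BJ)/def2-SVP in the gas phase. Going from electronic energy to electronic energy with zero-point energy at B3LYP-D3(BJ)/def2-SVP in the gas phase moves the barrier, counted from the separated molecules, by 1.0 kcal/mol: the two values count as about the same. Next comes a barrier of 13.2 kcal/mol above the separated molecules, in enthalpy at ωB97M-V/def2-TZVP//B3LYP-D3(BJ)/def2-SVP in the gas phase. Going from electronic energy to enthalpy at B3LYP-D3(BJ)/def2-SVP in the gas phase moves the barrier, counted from the separated molecules, by 0.6 kcal/mol: the two values count as about the same.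

And the free energy? The harmonic treatment yields a barrier of 24.4 kcal/mol above the separated molecules, in free energy (harmonic, 1 atm) at ωB97M-V/def2-TZVP//B3LYP-D3(BJ)/def2-SVP in the gas phase. Going from electronic energy to free energy (harmonic, 1 atm) at B3LYP-D3(BJ)/def2-SVP in the gas phase raises the barrier, counted from the separated molecules, by 11.8 kcal/mol. Treating the low modes after Grimme yields a barrier of 26.2 kcal/mol above the separated molecules, in free energy (low modes after Grimme, 1 atm) at ωB97M-V/def2-TZVP//B3LYP-D3(BJ)/def2-SVP in the gas phase. Going from electronic energy to free energy (low modes after Grimme, 1 atm) at B3LYP-D3(BJ)/def2-SVP in the gas phase raises the barrier, counted from the separated molecules, by 13.6 kcal/mol.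

Does the standard state count as well? The harmonic figure becomes a barrier of 22.5 kcal/mol above the separated molecules, in free energy (harmonic, 1 M) at ωB97M-V/def2-TZVP//B3LYP-D3(BJ)/def2-SVP in the gas phase. Going from electronic energy to free energy (harmonic, 1 M) at B3LYP-D3(BJ)/def2-SVP in the gas phase raises the barrier, counted from the separated molecules, by 9.9 kcal/mol. The Grimme figure becomes a barrier of 24.3 kcal/mol above the separated molecules, in free energy (low modes after Grimme, 1 M) at ωB97M-V/def2-TZVP//B3LYP-D3(BJ)/def2-SVP in the gas phase. Going from electronic energy to free energy (low modes after Grimme, 1 M) at B3LYP-D3(BJ)/def2-SVP in the gas phase raises the barrier, counted from the separated molecules, by 11.7 kcal/mol.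

Does the electronic barrier depend on the functional? Keeping the structures of the saddle point and of the minima on both sides as B3LYP-D3(BJ)/def2-SVP gave them, the barrier in electronic energy above the separated molecules in the gas phase is 8.2 kcal/mol at B3LYP-D3(BJ)/def2-SVP, 6.4 kcal/mol at PBE0-D3(BJ)/def2-TZVP, 10.9 kcal/mol at ωB97X-D/6-311+G(d,p) and 12.6 kcal/mol at ωB97M-V/def2-TZVP. How far does each other level stand from the one that made the geometries? Going from B3LYP-D3(BJ)/def2-SVP to PBE0-D3(BJ)/def2-TZVP//B3LYP-D3(BJ)/def2-SVP, in electronic energy in the gas phase, lowers the barrier, counted from the separated molecules, by 1.8 kcal/mol. In the same comparison, going from B3LYP-D3(BJ)/def2-SVP to ωB97X-D/6-311+G(d,p)//B3LYP-D3(BJ)/def2-SVP, in electronic energy in the gas phase, raises the barrier, counted from the separated molecules, by 2.7 kcal/mol.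

Where does the step lead? The step has a -5.9 kcal/mol reaction energy between the separate, relaxed molecules of the two sides, in electronic energy at ωB97M-V/def2-TZVP//B3LYP-D3(BJ)/def2-SVP in the gas phase. The path shows a 1.0 kcal/mol reaction energy between the minima at the two ends of the path, in electronic energy at ωB97M-V/def2-TZVP//B3LYP-D3(BJ)/def2-SVP in the gas phase. The geometry's functional shows a 3.8 kcal/mol reaction energy between the minima at the two ends of the path, in electronic energy at B3LYP-D3(BJ)/def2-SVP in the gas phase. The blind forecast of -28.0 kcal/mol for the reaction energy in electronic energy between the separate, relaxed molecules of the two sides at ωB97M-V/def2-TZVP//B3LYP-D3(BJ)/def2-SVP in the gas phase proved 22.1 kcal/mol too low.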